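Note to self: read the drawing before anything else. The reaction as drawn is `C[C:1](=[O:10])[CH:8](C)[CH3:7].C[C-:3]=[NH2+:9]>>[H]/[N:9]=[C:3](\C)[CH:8](C)[C:1](C)([OH:10])[CH3:7]`.

On the carbonyl side, `C[C:1](=[O:10])[CH:8](C)[CH3:7]`, C1 carries the oxygen O10 through a double bond, plus one methyl group, and C1 is joined to C8. C8 carries one hydrogen, a methyl group with no label, and the methyl carbon C7. The other partner, `C[C-:3]=[NH2+:9]`, is small. C3 carries a methyl group and a formal negative charge, and it is double-bonded to N9, which carries a formal positive charge and two hydrogens, H9 among them. In the product, `[H]/[N:9]=[C:3](\C)[CH:8](C)[C:1](C)([CH3:7])[OH:10]`, C3 is bonded to C8 and keeps its methyl group. N9 has one hydrogen left, C1 carries O10 as a hydroxyl group, and C1 now holds two methyl groups, C7 being one of them.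

Now the bond list, read off the two ends. C8-C3 forms, which joins the two partners. C1-C7 forms and C8-C7 breaks, so C7 goes over from C8 to the neighbouring carbon C1. O10-H9 forms and N9-H9 breaks, so H9 goes over from nitrogen to oxygen. C1-O10 drops to a single bond. That makes three bonds formed and two broken.

Three things stay open. Where along the path does the transition state lie? Do these bonds change together or one after the other? And how high is the barrier that goes with all this?

Two conventions for these notes: by bond order is meant the Wiberg bond order in the IAO basis, by charge the IAO charge. Also, barriers are counted from the complex of the two partners; unless something else is named they are given in electronic energy, in the gas phase, at B3LYP-D3(BJ)/def2-SVP.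

Start the walk at the low-percentage end of the stretch. The atoms to watch are C7, bonded to C8 in the drawn reactant and to C1 in the drawn product, then C3 and C8, the pair that links the partners, and H9, bonded to N9 as drawn. At 4% of the stretch of the path in which the bonds change the electronic energy at B3LYP-D3(BJ)/def2-SVP in the gas phase is 34.9 kcal/mol above the complex of the two partners, with C8-C3 at 2.64 Å (bond order 0.03), C1-C7 at 2.20 Å (0.09), O10-H9 at 1.84 Å (0.06), C8-C7 at 1.82 Å (0.82), N9-H9 at 1.03 Å (0.83).

The saddle point comes next. Where does it stand on this stretch? The transition state lies at 38% of the stretch of the path in which the bonds change, and judged by how far the bond changes have come, the transition state is early. How high is it? The calculation has a barrier in electronic energy above the complex of the two partners at B3LYP-D3(BJ)/def2-SVP in the gas phase that comes to 59.8 kcal/mol. Beside that stands a barrier in electronic energy above the complex of the two partners at ωB97M-V/def2-TZVP//B3LYP-D3(BJ)/def2-SVP in the gas phase that comes to 64.3 kcal/mol.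

Now the sequence. C8-C7 is the bond to hold against the other four. Along the path C8-C7 changes before C8-C3, and along the path C1-C7 lags behind C8-C7. On the hydrogen side, along the path C8-C7 changes before O10-H9, and along the path C8-C7 changes before N9-H9. What about the two bonds to H9, set against each other? Along the path O10-H9 and N9-H9 change together. To put positions on this, take the carbon-carbon bonds: C8-C7 reaches half of its change at 28% of the stretch of the path in which the bonds change, C8-C3 reaches half of its change at 48% of that stretch, and C1-C7 reaches half of its change at 47% of that stretch. For the two bonds to H9, O10-H9 reaches half of its change at 74% of that stretch, and N9-H9 reaches half of its change at 75% of that stretch. How many stages does the whole path have? The path has a single stage.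

Now to the far part of the stretch. The things to look at there are C8-C3 and C1-C7 as the new bonds, O10-H9 and N9-H9 as the pair around H9, and C8-C7 as the bond that breaks. At 97% of the stretch of the path in which the bonds change the electronic energy at B3LYP-D3(BJ)/def2-SVP in the gas phase is 13.7 kcal/mol below the complex of the two partners, with C8-C3 at 1.74 Å (bond order 0.92), C1-C7 at 1.64 Å (0.96), O10-H9 at 0.99 Å (0.71), C8-C7 at 2.53 Å (0.00), N9-H9 at 1.64 Å (0.17).

At 97% of that stretch the path is not yet at its end: the energy there lies 25.6 kcal/mol above the minimum at the product end of the path. The whole path has a reaction energy in electronic energy between the minima at the two ends of the path at B3LYP-D3(BJ)/def2-SVP in the gas phase that comes to -39.3 kcal/mol.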